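We begin at the reactant end of the path, with the open chain on the board and the whole step written beside it: `CO/[CH:6]=[CH:1]/COC/[CH:8]=[CH:4]/[CH:2]=[CH:3]/F>>CO[C@H:6]1[C@@H:1]2COC[C@@H:8]2[CH:4]=[CH:2][C@@H:3]1F`. The step drawn here, read from left to right, is an intramolecular Diels-Alder reaction. Let us walk along the left side atom by atom. A methoxy group stands on C6, and C6 is double-bonded to C1. From C1 a tether runs through a methylene group, an ether oxygen and a second methylene group to C8. C8 is double-bonded to C4, C4 is singly bonded to C2, C2 is double-bonded to C3, and C3 carries the fluorine. So the chain holds three carbon-carbon double bonds, one in each of the pairs C6 and C1, C8 and C4, C2 and C3.

Now the right side. C8-C1 forms, and C3-C6 forms: two new bonds. C4-C2 rises to a double bond. C8-C4 drops to a single bond, C2-C3 drops to a single bond, and C1-C6 drops to a single bond. The drawn product has two rings that share a bond: a six-membered ring of carbons, and a five-membered ring with the oxygen in it. The methoxy group and the fluorine now stand on C6 and C3, the two carbons joined by one of the new bonds. The tether itself keeps all its bonds as drawn.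

That is what the drawing tells us; the energies and the bond orders have to come from the calculation. We fix our terms on the board: unless the sentence names something else, read every energy as electronic energy at B3LYP-D3(BJ)/def2-SVP in the gas phase and every barrier as measured from the minimum at the reactant end of the path, and by bond order is meant the Wiberg bond order in the IAO basis.

We look at the carbons that the new bonds join, C8 with C1 and C3 with C6: once 4% of the stretch of the path in which the bonds change lies behind, the electronic energy at B3LYP-D3(BJ)/def2-SVP in the gas phase has come to 10.9 kcal/mol above the minimum at the reactant end of the path; C8-C1 measures 2.60 Å (bond order 0.06), C3-C6 measures 2.75 Å (0.05). Where on this stretch does the transition state lie? 46% of the stretch of the path in which the bonds change lies before the transition state. And how high does it stand? The calculation gives a 20.6 kcal/mol barrier above the minimum at the reactant end of the path, in electronic energy at B3LYP-D3(BJ)/def2-SVP in the gas phase. Beside that figure we write a 26.6 kcal/mol barrier above the minimum at the reactant end of the path, in electronic energy at ωB97M-V/def2-TZVP//B3LYP-D3(BJ)/def2-SVP in the gas phase. How far have the two forming bonds come at the transition state, taken in bond order? At the transition state the two forming bonds stand, on average, at 36% of their change in bond order; under 40% counts as early and over 60% as late, so it is early; the per cent of the stretch measures something else, the place on the way. The ring fusion at that saddle point is cis. The path has a single stage.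

Toward the close of the stretch we read C8-C1 and C3-C6 once more: once 96% of the stretch of the path in which the bonds change lies behind, the electronic energy at B3LYP-D3(BJ)/def2-SVP in the gas phase has come to 18.4 kcal/mol below the minimum at the reactant end of the path; C8-C1 measures 1.61 Å (bond order 0.94), C3-C6 measures 1.78 Å (0.86). At 96% of that stretch the path is not yet at its end: the energy there lies 15.0 kcal/mol above the minimum at the product end of the path. The step as a whole comes out with a reaction energy of -33.4 kcal/mol between the minima at the two ends of the path, in electronic energy at B3LYP-D3(BJ)/def2-SVP in the gas phase.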